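How long are the two reacting bonds at the transition state of the step below, and how high is its barrier?

The step as drawn is `O=c1c2ccccc2sn1/N=C/c1cccc[c:5]1[O-:9].Fc1ccc([CH2:4][Br:7])cc1>>O=c1c2ccccc2sn1/N=C/c1cccc[c:5]1[O:9][CH2:4]c1ccc(F)cc1.[Br-:7]`. As drawn, the step is a displacement of halide from an alkyl halide by an aryloxide.

The answer begins with the structures. O9 carries the formal negative charge of the substrate and is bonded to the ring carbon C5; the ring carbon next to C5 carries the chain that joins the sulfur-nitrogen ring. In the fluorobenzyl bromide, C4 is a methylene carbon with Br7 on one side and the fluorinated benzene ring on the other. Two bonds change as drawn: O9-C4 forms and C4-Br7 breaks, and Br7 leaves as bromide. C4 belongs to both bonds. In the product, O9 is bonded to both C5 and C4.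

What lengths do the two reacting bonds have at the saddle point? The bond to bromine gives one measure: the computed structure shows C4-Br7 measuring 1.98 Å in the path's first minimum. The calculation then has 2.09 Å for O9-C4 and 2.46 Å for C4-Br7 at the transition state. For the new bond, the other measure is O9-C4 at 1.44 Å at the path's end.

Here bond orders (Wiberg) and charges come from GFN2-xTB. What bond orders do the two reacting bonds carry at the saddle point? The calculation assigns O9-C4 with a bond order of 0.26 in the transition structure and C4-Br7 with a bond order of 0.50. Beside them stands C5-O9 with a bond order of 1.34.

Which partner gives electrons? The substrate has given up charge at the transition state, and the fluorobenzyl bromide has taken up charge at the saddle point.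

How high is the step? Now the energy: numbers mean gas-phase free energy (Grimme's treatment of low modes, at 298 K and 1 atm), counted from the two partners' complex, if nothing else is said. Both energies and geometries come from a neural network potential named OrbMol v2. In this calculation the step has a 13.9 kcal/mol barrier. A single initial conformer underlies the barrier. The potential stands in for ωB97M-V/def2-TZVPD.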